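`O=C[C:6]([CH:9]=[CH2:8])=[CH2:5].c1cc(C[CH:1]=[O:3])co1`

The diene `[CH2:8]=[CH:9][C:6](=[CH2:5])C=O` carries a formyl group on C6, an inner atom of the diene, while its two ends, C5 and C8, are unsubstituted methylene ends. The partner is an aldehyde with a carbonyl carbon C1 and a carbonyl oxygen O3. In `[O:3]=[CH:1]Cc1ccoc1` the methylene next to C1 bears a 3-furyl ring, and in `CN(C)C(=O)C[CH:1]=[O:3]` the same methylene bears a dimethylcarbamoyl group. The varied group thus stands one atom removed from C1 and gains no bond itself. The 3-furyl member runs `O=C[C:6]([CH:9]=[CH2:8])=[CH2:5].c1cc(C[CH:1]=[O:3])co1>>O=C[C:6]1=[CH:9][CH2:8][C@H:1](Cc2ccoc2)[O:3][CH2:5]1`, and the dimethylcarbamoyl member runs `O=C[C:6]([CH:9]=[CH2:8])=[CH2:5].CN(C)C(=O)C[CH:1]=[O:3]>>CN(C)C(=O)C[C@H:1]1[CH2:8][CH:9]=[C:6](C=O)[CH2:5][O:3]1`. In both, C8-C1 and C5-O3 form. C1-O3, C8-C9 and C6-C5 each drop to a single bond, and C9-C6 rises to a double bond. Each product has a six-membered ring that holds O3, with the formyl group still on C6 and the varied methylene still on C1. Both reactions pass through an exo transition state in which the reacting atoms form a ring of six.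

The forecaster reasoned that the varied group would act mainly inductively across the methylene. The forecaster expected the dimethylcarbamoyl group to pull density out of the aldehyde and to make C1 a better partner for C8. To the forecaster, the 3-furyl ring would neither activate the aldehyde nor offer a helpful dipole. The forecaster concluded that the dimethylcarbamoyl member would have the lower barrier. The forecaster also guessed a size for the gap and thought that the intervening methylene would limit it.

The level is ωB97M-V/def2-TZVP//B3LYP-D3(BJ)/def2-SVP in the gas phase, the energies are given in electronic energy and a barrier is counted from the separated molecules, unless something else is named. On the direction of the effect, the blind forecast that the dimethylcarbamoyl member would have the lower barrier holds: the barrier in electronic energy above the separated molecules at ωB97M-V/def2-TZVP//B3LYP-D3(BJ)/def2-SVP in the gas phase for the 3-furyl member, 21.4 kcal/mol, is higher than that for the dimethylcarbamoyl member, 19.7 kcal/mol. The blind forecast of 1.5 kcal/mol for the gap by which the dimethylcarbamoyl member would lie below the other, both barriers taken in electronic energy above the separated molecules at ωB97M-V/def2-TZVP//B3LYP-D3(BJ)/def2-SVP in the gas phase, came out 0.2 kcal/mol too small, which counts as a hit. In the calculation, the barrier in electronic energy above the separated molecules at ωB97M-V/def2-TZVP//B3LYP-D3(BJ)/def2-SVP in the gas phase of the 3-furyl member lies 1.7 kcal/mol above that of the dimethylcarbamoyl member.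

For the transition states, by bond order is meant the Wiberg bond order in the IAO basis, by charge the IAO charge, at B3LYP-D3(BJ)/def2-SVP. Two bonds reach the aldehyde, C8-C1 at its carbon and C5-O3 at its oxygen. C8-C1 and C5-O3 are about equally far along at the transition state of the 3-furyl member. Along the reaction path, the transition state is central in both members. Set side by side, the two members are about the same in the mean share of their change in bond order that the two forming bonds have made, the charge on C8, the charge on C5, the charge on C1, the charge on O3 and the synchronicity, all at the transition state.

The step ends in the two products `O=CC1=CC[C@H](Cc2ccoc2)OC1` and `CN(C)C(=O)C[C@H]1CC=C(C=O)CO1`. For this end of the path, the reaction energy in electronic energy between the separate, relaxed molecules of the two sides at ωB97M-V/def2-TZVP//B3LYP-D3(BJ)/def2-SVP in the gas phase for the dimethylcarbamoyl member, -33.2 kcal/mol, is lower than that for the 3-furyl member, -30.9 kcal/mol. For the method that supplied the geometries, the barrier in electronic energy above the separated molecules at B3LYP-D3(BJ)/def2-SVP in the gas phase for the 3-furyl member, 16.3 kcal/mol, is higher than that for the dimethylcarbamoyl member, 13.4 kcal/mol.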